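Bonds to make and break, by label, read straight off the drawing: `[F:8][C:6][F:1].CC(C)(c1ccc([N+](=O)[O-])cc1)[C:2]#[CH:9]>>CC(C)(c1ccc([N+](=O)[O-])cc1)[C:2]1=[CH:9][C@@:6]1([F:8])[F:1]`. The step drawn here, read from left to right, is an addition of a singlet carbene to an alkyne (a cyclopropene forms). Two bonds to make: C6-C9 and C6-C2, both from the carbene carbon to the alkyne carbons. Nothing to break outright. C9-C2 is drawn triple on the left and double on the right, and that is the one drawn change of bond order. F8-C6 and C6-F1 are drawn single on both sides.

Now the molecules. The carbene is `[F:8][C:6][F:1]`, difluorocarbene: C6 carries F8 and F1 and nothing else, so it has two bonds in all and no hydrogen, and no formal charge is drawn on it. The alkyne is `[CH:9]#[C:2]C(C)(C)c1ccc([N+](=O)[O-])cc1`, a terminal one. C9 is the end carbon and carries the one alkyne hydrogen. C2 is the inner alkyne carbon, and its other bond goes to an unlabelled carbon with no hydrogen on it. That carbon bears two methyl groups and a benzene ring, and the ring has a nitro group para to that carbon. The formal charges in the molecule sit in the nitro group, plus on nitrogen and minus on one oxygen. The two ends of the alkyne are different as drawn: hydrogen on C9, the substituted carbon on C2. The methyl groups, the benzene ring and the nitro group carry no labels and have no bond on the list of changes.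

What is new in the product `CC(C)([C:2]1=[CH:9][C:6]1([F:8])[F:1])c1ccc([N+](=O)[O-])cc1` is a three-membered carbon ring made of C2, C9 and C6, with the double bond between C2 and C9 and both fluorines on C6, which now has four single bonds.

In this class two molecules meet at the saddle point; level, geometries and harmonic frequencies: B3LYP-D3(BJ)/def2-SVP; ideal gases, 298.15 K, 1 atm each; barriers count from the separated molecules. A Gibbs free energy of activation adds to the electronic barrier the changes in zero-point energy, thermal enthalpy and, times minus the temperature, entropy. A correction of +12.2 kcal/mol leads from 4.1 kcal/mol in electronic energy to 16.3 kcal/mol in free energy. Two molecules become one unit at the saddle point, so free motion turns into vibration: the entropy term alone comes to +11.9 kcal/mol. Four in five of 35 counted reactions of the class show a correction from +10.7 kcal/mol to +12.3 kcal/mol, median +11.8 kcal/mol; here it lies inside that range. What to try on a further reaction of the class: add 11.8 kcal/mol, allow a margin of 1.1 kcal/mol; at least four cases in five stayed inside that. For this reaction the sum is 15.9 kcal/mol, the computed barrier 16.3 kcal/mol: a gap of 0.4 kcal/mol, inside the margin.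

How often such an estimate holds was counted on some computed cases of the class; for further cases it may hold less often.

On the same geometries the more reliable ωB97M-V/def2-TZVP gives this step an electronic barrier of 11.4 kcal/mol.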